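Both reactions start from a sulfonium ylide, and the isobutyl member is drawn as `CC[S+:2]([CH2:6][CH3:1])[CH-:7]CC(C)C>>[CH2:1]=[CH2:6].CC[S:2][CH2:7]CC(C)C`. Sulfur S2 carries a formal positive charge and is bonded to two ethyl groups and to C7. C7 carries the formal negative charge and the isobutyl group. The 4-cyanophenyl member, drawn as `CC[S+:2]([CH2:6][CH3:1])[CH-:7]c1ccc(C#N)cc1>>[CH2:1]=[CH2:6].CC[S:2][CH2:7]c1ccc(C#N)cc1`, differs in that one group alone: a 4-cyanophenyl group stands on C7. The varied group sits directly on an atom that gains a bond. The other reacting atoms lie in one ethyl group, with C6 bonded to S2 and C1 bearing H1. H1-C7 forms, H1-C1 breaks and C6-S2 breaks, which frees ethylene, `C=C`, and leaves a neutral thioether, `CCSCCC(C)C` for the isobutyl member and `CCSCc1ccc(C#N)cc1` for the 4-cyanophenyl member.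

The forecaster pictured C7 as a base that pulls H1 off C1. It reasoned that the barrier would depend mainly on the basicity and localization of the charge on C7. The forecaster expected the isobutyl member to keep its charge concentrated on C7 and to be a strong base. In the 4-cyanophenyl member the charge should spread into the ring and on to the cyano group, and that delocalization should make C7 a weaker base. The forecaster argued that this stabilization would be present in the reactant and largely lost at the transition state. It concluded that the isobutyl member would have the lower barrier, and that the gap would be clear.

Here the level is ωB97M-V/def2-TZVP//B3LYP-D3(BJ)/def2-SVP in the gas phase, energies are told in electronic energy and a barrier is measured from the reactant at its lowest located minimum, save where something else is named. On the order of the two barriers, the blind forecast that the isobutyl member would have the lower barrier holds: the barrier in electronic energy above the reactant at its lowest located minimum at ωB97M-V/def2-TZVP//B3LYP-D3(BJ)/def2-SVP in the gas phase for the isobutyl member, 20.3 kcal/mol, is lower than that for the 4-cyanophenyl member, 25.4 kcal/mol. The blind forecast of 8.0 kcal/mol for the gap by which the isobutyl member would lie below the other, both barriers taken in electronic energy above the reactant at its lowest located minimum at ωB97M-V/def2-TZVP//B3LYP-D3(BJ)/def2-SVP in the gas phase, came out 2.9 kcal/mol too large. Between the two members, the barrier in electronic energy above the reactant at its lowest located minimum at ωB97M-V/def2-TZVP//B3LYP-D3(BJ)/def2-SVP in the gas phase of the 4-cyanophenyl member lies 5.1 kcal/mol above that of the isobutyl member.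

The two transition states can now be read bond by bond, beginning at the atom that carries the varied group. By bond order is meant the Wiberg bond order in the IAO basis, at B3LYP-D3(BJ)/def2-SVP. At C7 the bond in question is H1-C7, the bond that forms. The two members are about the same in the share of its change in bond order that H1-C7 has made and the synchronicity, all at the transition state. The bond that H1 gives up is H1-C1, and there the share of its change in bond order that H1-C1 has made at the transition state of the isobutyl member, 28%, is smaller than that at the transition state of the 4-cyanophenyl member, 35%. The other breaking bond, C6-S2, joins the ethyl group to sulfur, and here the share of its change in bond order that C6-S2 has made at the transition state of the isobutyl member, 51%, is smaller than that at the transition state of the 4-cyanophenyl member, 58%. Across the step, the mean share of their change in bond order that the three forming and breaking bonds have made at the transition state of the isobutyl member, 36%, is smaller than that at the transition state of the 4-cyanophenyl member, 42%.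

Each member also has its own ordering of these bonds. C6-S2 is further along than H1-C7 at the transition state of the isobutyl member, and at the transition state of the isobutyl member, H1-C1 and H1-C7 are about equally far along. At the transition state of the 4-cyanophenyl member, C6-S2 is further along than H1-C7, and at the transition state of the 4-cyanophenyl member, H1-C1 and H1-C7 are about equally far along.

At the end of the path, the reaction energy in electronic energy between the separate, relaxed molecules of the two sides at ωB97M-V/def2-TZVP//B3LYP-D3(BJ)/def2-SVP in the gas phase for the isobutyl member, -25.9 kcal/mol, is lower than that for the 4-cyanophenyl member, -16.1 kcal/mol. A second pair of barriers stands beside the first: the barrier in electronic energy above the reactant at its lowest located minimum at B3LYP-D3(BJ)/def2-SVP in the gas phase for the isobutyl member, 10.9 kcal/mol, is lower than that for the 4-cyanophenyl member, 15.8 kcal/mol.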